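Student: When two kinds of calculation give one step two barriers, how far apart do they lie here, and what do I allow for on a next step of this sort?

Tutor: Let us start from what is drawn: `CC[CH:4]=[O:9].N[C:6]1([NH2:8])C[CH2:1]1>>[H]/[N:8]=[C:6](/N)C[CH2:1][CH:4](CC)[OH:9]`. In `CC[CH:4]=[O:9]`, propanal, the carbonyl carbon C4 carries an ethyl group and one hydrogen, and O9 is its oxygen. In `N[C:6]1([NH2:8])C[CH2:1]1`, a ring of three carbons, C6 carries two amino groups. The nitrogen of one of them is N8, with H8 on it, and C1 is a ring methylene bonded to C6. In this step, as in every member of its class, a carbon-carbon bond forms, a hydrogen-oxygen bond forms, a carbon-carbon bond breaks, a hydrogen-nitrogen bond breaks, a carbon-nitrogen single bond becomes a double bond and a carbon-oxygen double bond becomes a single bond; the members are steps that start from two molecules, all from a public data set and recomputed here. Of a structure only the changing bonds, and which of them have an atom in common, decide on membership; 10 non-hydrogen atoms is the largest member's size.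

Now the same changes by their labels. C1-C4 forms between the ring methylene and the carbonyl carbon, and C6-C1 breaks, which opens the ring. N8-H8 breaks and H8-O9 forms, carrying H8 from nitrogen to oxygen. C6-N8 rises to a double bond, and C4-O9 drops to a single bond. At the saddle point the reacting atoms form a ring of six atoms. The product is an open chain with two new ends: C4 now bears a hydroxyl group, and C6 is an amidine carbon whose imine nitrogen N8 bears one hydrogen.

Barriers from the separated molecules, in electronic energy, in the gas phase, on geometries optimised at B3LYP-D3(BJ)/def2-SVP. +9.7 kcal/mol: by so much this step's barrier moves from B3LYP-D3(BJ)/def2-SVP, 14.8 kcal/mol, to ωB97M-V/def2-TZVP, 24.5 kcal/mol. In its class, 98 steps computed alike, the same change comes to +10.1 kcal/mol in the median and to between +8.2 kcal/mol and +12.1 kcal/mol in eight of ten: this step lies inside that span. To estimate the barrier at ωB97M-V/def2-TZVP of a next step computed alike, take its barrier at B3LYP-D3(BJ)/def2-SVP, add the median of the class and keep 2.0 kcal/mol as allowance; eight of ten or more of the counted steps lay inside. Taken as it is, this step's barrier at B3LYP-D3(BJ)/def2-SVP misses the one at ωB97M-V/def2-TZVP by 9.7 kcal/mol; the sum with the median, 24.9 kcal/mol, is 0.4 kcal/mol off, within the allowance. This step is itself among the 98 steps counted.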